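I start with the drawing: `FC(F)(F)/[CH:3]=[CH:5]/[CH:6]=[O:4].CCS[CH:7]=[CH2:2]>>CCS[C@@H:7]1[O:4][CH:6]=[CH:5][C@@H:3](C(F)(F)F)[CH2:2]1`. On the left, C3 carries the trifluoromethyl group and is double-bonded to C5. C5 is joined to C6, and C6 is double-bonded to O4, the carbonyl oxygen. In the other molecule, C7 carries the ethylthio group and is double-bonded to C2, a methylene end.

Now the bonds. C3-C2 forms. O4-C7 forms. These two new bonds close a six-membered ring of C7, O4, C6, C5, C3 and C2. C3-C5 drops to a single bond, as do C6-O4 and C2-C7, and C5-C6 rises to a double bond. The step drawn here, read from left to right, is a hetero-Diels-Alder reaction of a heterodiene with an alkene.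

I turn to the saddle point. The geometry comes from B3LYP-D3(BJ)/def2-SVP in the gas phase: the saddle point and the minima on both sides were optimised there, and every other level is a single point on those structures. At the saddle point the reacting atoms form a ring of six atoms, and the transition state is exo, with the ethylthio group as reference group.

I have three questions. How high is the barrier at the geometry's own level? What does each other level give on the same structures? How far does each stand from the geometry's own number?

Unless the sentence names something else, read every energy as electronic energy at B3LYP-D3(BJ)/def2-SVP in the gas phase and every barrier as measured from the separated molecules. On that footing the calculation has a barrier of 7.2 kcal/mol in electronic energy above the separated molecules at B3LYP-D3(BJ)/def2-SVP in the gas phase. The first single point brings a barrier of 15.7 kcal/mol in electronic energy above the separated molecules at B3LYP/6-31G(d)//B3LYP-D3(BJ)/def2-SVP in the gas phase. The next one keeps that basis set under another functional and gives a barrier of 11.6 kcal/mol in electronic energy above the separated molecules at M06-2X/6-31G(d)//B3LYP-D3(BJ)/def2-SVP in the gas phase. The same functional on another basis set gives a barrier of 12.9 kcal/mol in electronic energy above the separated molecules at M06-2X/6-311+G(d,p)//B3LYP-D3(BJ)/def2-SVP in the gas phase. Two levels remain. One carries a barrier of 9.7 kcal/mol in electronic energy above the separated molecules at PBE0-D3(BJ)/def2-TZVP//B3LYP-D3(BJ)/def2-SVP in the gas phase. The other stands at a barrier of 16.2 kcal/mol in electronic energy above the separated molecules at ωB97M-V/def2-TZVP//B3LYP-D3(BJ)/def2-SVP in the gas phase.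

Now the far end of the path. What separates the two sides? I keep the same order of levels. The geometry's own level has a -38.0 kcal/mol reaction energy in electronic energy between the separate, relaxed molecules of the two sides at B3LYP-D3(BJ)/def2-SVP in the gas phase. The first single point has a -28.6 kcal/mol reaction energy in electronic energy between the separate, relaxed molecules of the two sides at B3LYP/6-31G(d)//B3LYP-D3(BJ)/def2-SVP in the gas phase. Next comes a -44.0 kcal/mol reaction energy in electronic energy between the separate, relaxed molecules of the two sides at M06-2X/6-31G(d)//B3LYP-D3(BJ)/def2-SVP in the gas phase. Then I note a -39.6 kcal/mol reaction energy in electronic energy between the separate, relaxed molecules of the two sides at M06-2X/6-311+G(d,p)//B3LYP-D3(BJ)/def2-SVP in the gas phase. After that stands a -39.5 kcal/mol reaction energy in electronic energy between the separate, relaxed molecules of the two sides at PBE0-D3(BJ)/def2-TZVP//B3LYP-D3(BJ)/def2-SVP in the gas phase. Last comes a -37.1 kcal/mol reaction energy in electronic energy between the separate, relaxed molecules of the two sides at ωB97M-V/def2-TZVP//B3LYP-D3(BJ)/def2-SVP in the gas phase.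

Back to the barrier, for my third question. How far does each level stand from the geometry's own number? I go through them once again, one at a time. For the first single point, going from B3LYP-D3(BJ)/def2-SVP to B3LYP/6-31G(d)//B3LYP-D3(BJ)/def2-SVP, in electronic energy in the gas phase, raises the barrier, counted from the separated molecules, by 8.5 kcal/mol. For the next, going from B3LYP-D3(BJ)/def2-SVP to M06-2X/6-31G(d)//B3LYP-D3(BJ)/def2-SVP, in electronic energy in the gas phase, raises the barrier, counted from the separated molecules, by 4.4 kcal/mol. With the other basis set, going from B3LYP-D3(BJ)/def2-SVP to M06-2X/6-311+G(d,p)//B3LYP-D3(BJ)/def2-SVP, in electronic energy in the gas phase, raises the barrier, counted from the separated molecules, by 5.7 kcal/mol. Two shifts are left to write down. Going from B3LYP-D3(BJ)/def2-SVP to PBE0-D3(BJ)/def2-TZVP//B3LYP-D3(BJ)/def2-SVP, in electronic energy in the gas phase, raises the barrier, counted from the separated molecules, by 2.5 kcal/mol. Finally, going from B3LYP-D3(BJ)/def2-SVP to ωB97M-V/def2-TZVP//B3LYP-D3(BJ)/def2-SVP, in electronic energy in the gas phase, raises the barrier, counted from the separated molecules, by 9.0 kcal/mol.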